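`CC[C:8]1=[C:3](C(F)(F)F)[C@H:6]2CC[C@@H:7]1[C:5]2=[O:9]`

A: Start with the drawing. C8 carries the ethyl group, C3 carries the trifluoromethyl group, and a double bond joins the two. C3 is bonded to C6 and C8 is bonded to C7. The carbonyl carbon C5 bridges C6 and C7, and a two-carbon chain links those two atoms as well.

B: Write out the step.

A: It is `CC[C:8]1=[C:3](C(F)(F)F)[C@H:6]2CC[C@@H:7]1[C:5]2=[O:9]>>CC[C:8]1=[CH:7]CC[CH:6]=[C:3]1C(F)(F)F.[C-:5]#[O+:9]`.

B: Which bonds change?

A: C6-C5 and C7-C5 break, and C5 leaves with O9 as carbon monoxide. C6-C3 rises to a double bond, C8-C7 rises to a double bond, C5-O9 rises to a triple bond, and C3-C8 drops to a single bond.

A: The step drawn here, read from left to right, is a cheletropic loss of carbon monoxide from a cyclic ketone to a diene.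

B: What would one expect from the structures alone?

A: The forecaster thought the path would run through a single transition state with no intermediate. It reasoned that a stretching bond to C5 would leave an allyl-cation-like charge on the neighbouring carbons. If C6-C5 stretched first, the charge would be shared by C6 and C8, and the ethyl group on C8 should stabilise it. If C7-C5 stretched first, the charge would be shared by C7 and C3, and the trifluoromethyl group on C3 should make that unfavourable. The forecaster concluded that C6-C5 would change first and that C7-C5 would come next in the same stage. It expected the transition state to sit near the middle of the path, with both bonds partly broken. It expected a barrier typical of a bridged ketone with one alkene, somewhat lowered by the contrast between the ethyl and trifluoromethyl groups.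

B: How are energies and bond orders counted here?

A: Energies are given in electronic energy at B3LYP-D3(BJ)/def2-SVP in the gas phase, unless something else is named, and a barrier is counted from the minimum at the reactant end of the path. Bond orders are Wiberg bond orders in the IAO basis.

B: Where does the transition state lie?

A: The transition state lies at 50% of the stretch of the path in which the bonds change. Look at C6-C5 and C7-C5 there: 50% into the stretch of the path in which the bonds change, the electronic energy at B3LYP-D3(BJ)/def2-SVP in the gas phase stands at 34.9 kcal/mol above the minimum at the reactant end of the path; C6-C5 is 2.07 Å long (bond order 0.41), C7-C5 is 2.14 Å long (0.37). The calculation gives a 34.9 kcal/mol barrier in electronic energy above the minimum at the reactant end of the path at B3LYP-D3(BJ)/def2-SVP in the gas phase, next to a 38.3 kcal/mol barrier in electronic energy above the minimum at the reactant end of the path at ωB97M-V/def2-TZVP//B3LYP-D3(BJ)/def2-SVP in the gas phase. On the height of the climb, the blind forecast of 31.0 kcal/mol for the barrier in electronic energy above the minimum at the reactant end of the path at B3LYP-D3(BJ)/def2-SVP in the gas phase came out 3.9 kcal/mol too low. The blind forecast that the transition state would be central holds: judged by how far the bond changes have come, the transition state is central.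

B: Do the two bonds to C5 change together or one after the other?

A: C6-C5 reaches half of its change at 47% of the stretch of the path in which the bonds change, and C7-C5 reaches half of its change at 43% of that stretch. The blind forecast that C6-C5 would change before C7-C5 along the path stays open: the calculation does not settle it.

B: And the shape of the path?

A: The forecast that the path would run in one stage holds: the path runs in one stage.

B: What do C6-C5 and C7-C5 look like further on?

A: 98% into the stretch of the path in which the bonds change, the electronic energy at B3LYP-D3(BJ)/def2-SVP in the gas phase stands at 20.1 kcal/mol above the minimum at the reactant end of the path; C6-C5 is 2.62 Å long (bond order 0.05), C7-C5 is 2.64 Å long (0.05). The point at 98% of that stretch is not the path's end: its energy stands 12.3 kcal/mol above the minimum at the product end of the path. The step has a 7.8 kcal/mol reaction energy in electronic energy between the minima at the two ends of the path at B3LYP-D3(BJ)/def2-SVP in the gas phase.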